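The problem as it is set concerns the addition `[H]/[N:5]=[CH:1]\O.C/[CH:2]=[C:3](/C)[NH2:9]>>[H]/[N:9]=[C:3](\C)[CH:2](C)[CH:1](O)[NH2:5]`, in which `[H]/N=C\O` and `C/C=C(/C)N` combine to the single product `[H]/N=C(\C)C(C)C(N)O`. How high is the barrier, and what is the reaction energy? The convention for the answer is fixed below.

The energies are electronic energies at B3LYP-D3/TZVP in the gas phase, each side as the set optimised it, each molecule on its own: the energies and the saddle point come from the RGD1 data set, which assigned the saddle point to this reaction with a trained classifier and reports no path followed from it at a DFT level. Ours are the bond orders (Wiberg, IAO basis) and the IAO charges, at B3LYP-D3(BJ)/def2-SVP on the set's geometries.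

The solution begins with the drawn structures. C2-C1 forms between the two reactants, and H9-N5 forms as N9-H9 breaks. Within the carbon and nitrogen skeleton, C3-C2 drops to a single bond, C3-N9 rises to a double bond and C1-N5 drops to a single bond. The reacting atoms C1, C2, C3, N9, H9 and N5 form a ring of six atoms at the transition state.

What kind of saddle point would one anticipate from the structures alone? The forecaster reasoned that the amino group on C3 and the two methyl groups make C2 a good nucleophile. It reasoned that the hydroxyl group on C1 should dampen the electrophilic character of that carbon. The forecaster judged the hydrogen transfer between two nitrogen atoms to be well matched, so that H9 should lie closer to N5 than an even division would place it while C2 and C1 should remain distant. The cyclic arrangement and the lost conjugation of the amino alkene were expected to raise the barrier, while the forecaster thought that polarity would reduce it.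

In the optimised saddle-point geometry one finds lengths of 2.29 Å for C2-C1 and 1.23 Å for H9-N5 and 1.38 Å for N9-H9 at the transition state. For the carbon-carbon contact, the forecast of 2.20 Å for C2-C1 came out 0.09 Å too short, which counts as a hit. The forecast of 1.32 Å for H9-N5 came out 0.09 Å too long, which counts as a hit. On the bond orders of the two forming bonds: the bond order of H9-N5 at the transition state, 0.52, is larger than that of C2-C1, 0.33. As shares of change, C2-C1 stands at 36% of its change in bond order at the transition state, and H9-N5 stands at 58% of its change in bond order.

The energies remain. The calculation gives a 24.2 kcal/mol barrier above the separate reactants. On this height, the blind forecast of 22.0 kcal/mol for the barrier came out 2.2 kcal/mol too low. The product side corresponds to a reaction energy that comes to -16.1 kcal/mol. The back reaction faces a reverse barrier of 40.3 kcal/mol above the product.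

The answer: a barrier of 24.2 kcal/mol above the separate reactants at B3LYP-D3/TZVP; a reaction energy of -16.1 kcal/mol at B3LYP-D3/TZVP.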